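The forecaster could see the structures, the bonds that change, the level and the medium, and it could see no number of the calculation. The reaction as drawn is `COCC[S:9]C.COC(=O)[CH2:2][Br:3]>>COCC[S@@+:9](C)[CH2:2]C(=O)OC.[Br-:3]`. As drawn, from left to right, this step is a bimolecular alkylation of a sulfide by an alkyl halide to a sulfonium salt. Partner A is `COCC[S:9]C`, which bears S9, and partner B is `COC(=O)[CH2:2][Br:3]`, which bears C2 and Br3. In partner A, S9 carries a methyl group and a methoxyethyl chain. In partner B, C2 is a methylene carbon between the ester group and Br3. Two bonds change: S9-C2 forms and C2-Br3 breaks. Both drawn reactants are neutral, and the drawn products are a sulfonium cation with a positive formal charge on S9 and a bromide anion.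

The forecaster reasoned that S9 should be a soft, polarizable nucleophile. It expected the ester group next to C2 to make that carbon more electrophilic. Bromide should be a good leaving group, and the polar continuum should stabilise the developing separation of charge. The forecaster assumed that the methoxyethyl chain would be too remote to help or hinder much. The forecaster judged that two neutral partners would become an ion pair, so the transition state should be polar. The forecaster reasoned that this alkylation should go readily but should not be instantaneous. The forecaster inferred one figure for the barrier above the preassociated complex from these points.

For the geometry, the forecaster reasoned that both partial bonds would be stretched by a similar fraction. It expected C2-Br3 to lie beyond its normal length and S9-C2 to lie beyond its length in the product, and it guessed a figure for each. The forecaster concluded that lengths close to midway would mark a central transition state.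

What the calculation gives comes next, beginning with the shape of the path. The path runs in one stage. For the breaking bond, the optimised structures have C2-Br3 at 1.98 Å at the reactant end of the path and C2-Br3 at 2.49 Å at the transition state. The forecast of 2.45 Å for C2-Br3 came out 0.04 Å too short, which counts as a hit. For the bond that forms, the calculation has S9-C2 at 1.83 Å at the product end of the path and S9-C2 at 2.45 Å at the transition state. The forecast of 2.35 Å for S9-C2 came out 0.10 Å too short, which counts as a hit.

The next question is how far the bonding has moved at the saddle point. By bond order is meant the Wiberg bond order in the IAO basis, by charge the IAO charge, at B3LYP-D3(BJ)/ma-def2-SVP (with p functions on hydrogen). The saddle point carries a bond order of 0.40 for S9-C2 at the transition state and a bond order of 0.45 for C2-Br3. S9-C2 has covered 41% of the way to its product bond order, and C2-Br3 has covered 54% of the way to its product bond order. The two forming and breaking bonds have made 47% of their change in bond order on average. The same structure comes with a synchronicity of 0.86 at the transition state. The blind forecast that the transition state would be central holds: the transition state is central.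

The charges on the reacting atoms can be read along the same path. The nucleophilic end has S9 with a charge of 0.04 e at the reactant end of the path and S9 with a charge of 0.32 e at the transition state. The central carbon has C2 with a charge of -0.30 e at the reactant end of the path and C2 with a charge of -0.22 e at the transition state. The departing atom has Br3 with a charge of -0.08 e at the reactant end of the path and Br3 with a charge of -0.56 e at the transition state. Counted by molecule, partner A has given up 0.41 e of charge at the transition state, and partner B has taken up 0.41 e of charge at the transition state.

That leaves the energies. Unless something else is named, an energy here is a free energy (low modes after Grimme, 1 M) at M06-2X/def2-TZVP on geometries from B3LYP-D3(BJ)/ma-def2-SVP (with p functions on hydrogen) in a conductor-like polarizable continuum model of acetonitrile, and a barrier is counted from the complex of the two partners; the geometries were optimised in that medium too. The cost of reaching the saddle point can be divided between the two molecules: the electronic distortion energy of partner B at B3LYP-D3(BJ)/ma-def2-SVP (with p functions on hydrogen) in a conductor-like polarizable continuum model of acetonitrile, 23.3 kcal/mol, is larger than that of partner A, 0.7 kcal/mol. The 0.7 kcal/mol of electronic energy to distort partner A, the 23.3 kcal/mol of electronic energy to distort partner B and the electronic interaction energy of -17.0 kcal/mol between them add up to the barrier of 7.0 kcal/mol in electronic energy above the separated molecules at B3LYP-D3(BJ)/ma-def2-SVP (with p functions on hydrogen) in a conductor-like polarizable continuum model of acetonitrile. The step as a whole comes with a reaction energy of -5.5 kcal/mol in free energy (low modes after Grimme, 1 M) between the minima at the two ends of the path at M06-2X/def2-TZVP//B3LYP-D3(BJ)/ma-def2-SVP (with p functions on hydrogen) in a conductor-like polarizable continuum model of acetonitrile. Its climb comes out as a 17.9 kcal/mol barrier in free energy (low modes after Grimme, 1 M) above the complex of the two partners at M06-2X/def2-TZVP//B3LYP-D3(BJ)/ma-def2-SVP (with p functions on hydrogen) in a conductor-like polarizable continuum model of acetonitrile. The blind forecast of 17.0 kcal/mol for the barrier in free energy (low modes after Grimme, 1 M) above the complex of the two partners at M06-2X/def2-TZVP//B3LYP-D3(BJ)/ma-def2-SVP (with p functions on hydrogen) in a conductor-like polarizable continuum model of acetonitrile came out 0.9 kcal/mol too low, which counts as a hit.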